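Two bonds have to form in `C[N-:1][N+:9]#[C:4]c1ccc(C#N)cc1.[CH2:2]=[O:3]>>C[N:1]1[N:9]=[C:4](c2ccc(C#N)cc2)[O:3][CH2:2]1`: C4-O3 and N1-C2. As drawn, from left to right, this step is a 1,3-dipolar cycloaddition of a nitrile imine to a carbonyl group. Partner A is `C[N-:1][N+:9]#[C:4]c1ccc(C#N)cc1`, which bears N1, C4 and N9, and partner B is `[CH2:2]=[O:3]`, which bears C2 and O3. In the drawing, O3-C2 drops to a single bond, and C4-N9 goes from a triple bond on the left to a double bond on the right. C4 bears a benzene ring with a cyano group opposite the point of attachment, N1 bears a methyl group, and C2 bears two hydrogens. The product contains a five-membered ring.

What is open can be put as questions. How far have the two new bonds come at the transition state, and where does that place it between the two ends of the path? Which partner gives electrons to the other? How high is the barrier, and where does the step end?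

The calculation locates a transition state with a single imaginary frequency of 275i cm-1, and the reacting atoms form a ring of five atoms there. At this point the two forming bonds show lengths of 2.22 Å for C4-O3 and 2.11 Å for N1-C2 at the transition state. The finished ring has a C4-O3 distance of 1.37 Å at the product end of the path and an N1-C2 distance of 1.46 Å. By bond order is meant the Wiberg bond order in the IAO basis, by charge the IAO charge, at B3LYP-D3(BJ)/def2-SVP. C4-O3 stands at 18% of its change in bond order at the transition state, and N1-C2 stands at 31% of its change in bond order. The bond order of C4-O3 at the transition state, 0.19, is smaller than that of N1-C2, 0.34. Of the bonds already present, the calculation has C4-N9 with a bond order of 2.12 at the transition state, O3-C2 with a bond order of 1.64 and N1-N9 with a bond order of 1.37. The two forming bonds have made 24% of their change in bond order on average, and the transition state is early. The path has a single stage.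

Now the electrons. On the orbital side, the gap from the HOMO of partner B to the LUMO of partner A at B3LYP-D3(BJ)/def2-SVP, 5.2 eV, is larger than the gap from the HOMO of partner A to the LUMO of partner B at B3LYP-D3(BJ)/def2-SVP, 4.6 eV. On partner A, N1 carries -0.29 e on N1 at the reactant end of the path and then -0.21 e on N1 at the transition state. C4 carries 0.05 e on C4 at the reactant end of the path and then 0.16 e on C4 at the transition state. On partner B, O3 carries -0.39 e on O3 at the reactant end of the path and then -0.47 e on O3 at the transition state. C2 carries 0.16 e on C2 at the reactant end of the path and then 0.09 e on C2 at the transition state.

That leaves the height of the step. Unless the sentence names something else, read every energy as free energy (low modes after Grimme, 1 atm) at ωB97M-V/def2-TZVP on geometries from B3LYP-D3(BJ)/def2-SVP in the gas phase and every barrier as measured from the complex of the two partners. The climb in the calculation comes out as a barrier that comes to 7.9 kcal/mol above the complex of the two partners, in free energy (low modes after Grimme, 1 atm) at ωB97M-V/def2-TZVP//B3LYP-D3(BJ)/def2-SVP in the gas phase. Where the path ends, the calculation gives a reaction energy of -52.1 kcal/mol between the minima at the two ends of the path, in free energy (low modes after Grimme, 1 atm) at ωB97M-V/def2-TZVP//B3LYP-D3(BJ)/def2-SVP in the gas phase.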